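The question is which bonds change in `C[Si](C)(C)[C:9]1=[C:6](C)[CH2:1][N:5]=[N:8][CH2:2]1>>C[Si](C)(C)[C:9]([C:6](C)=[CH2:1])=[CH2:2].[N:8]#[N:5]`, and what the barrier of this step comes to in two kinds of calculation. The step drawn here, read from left to right, is a retro-Diels-Alder loss of dinitrogen from a 3,6-dihydropyridazine to a diene. Two bonds have to break, C2-N8 and C1-N5, and no new pair of atoms becomes bonded. C2-C9 rises to a double bond, C6-C1 rises to a double bond, C9-C6 drops to a single bond, and N5-N8 rises to a triple bond. The reactant `C[C:6]1=[C:9]([Si](C)(C)C)[CH2:2][N:8]=[N:5][CH2:1]1` is a six-membered ring, with C9, C6, C1, N5, N8 and C2 in that order around it. N5 and N8 are joined to each other by a double bond, and each carries one ring methylene: C1 on N5, C2 on N8. The other double bond of the ring joins C9 and C6. C6 bears a methyl group and is bonded to C1; C9 bears a trimethylsilyl group and is bonded to C2. The two substituents stand on neighbouring ring carbons. C1 and C2 each carry two hydrogens beyond their ring bonds, and the ring nitrogen atoms carry neither hydrogen nor substituent. No atom in the drawing holds a formal charge. The bonds from C9 to silicon and from C6 to its methyl group are absent from the bonds that change. The ring is gone in the products, the open-chain diene `[CH2:1]=[C:6](C)[C:9](=[CH2:2])[Si](C)(C)C` and dinitrogen `[N:8]#[N:5]`. C1 and C2 are now terminal methylene carbons, doubly bonded to C6 and C9, and N5 and N8 bear nothing but each other. Both barriers are electronic energies in the gas phase, counted from the reactant at its lowest located minimum, on geometries from B3LYP-D3(BJ)/def2-SVP. -1.6 kcal/mol: by so much this step's barrier moves from B3LYP-D3(BJ)/def2-SVP, 12.1 kcal/mol, to B3LYP-D3(BJ)/def2-TZVP, 10.5 kcal/mol. In its class, 326 steps computed alike, the same change comes to -1.7 kcal/mol in the median and to between -2.0 kcal/mol and -1.2 kcal/mol in eight of ten: this step lies inside that span. A next step of this class computed alike: its barrier at B3LYP-D3(BJ)/def2-SVP plus the class's median, give or take 0.5 kcal/mol, is what to expect at B3LYP-D3(BJ)/def2-TZVP: it held in eight of ten or more of these steps. Tried on this step: 10.4 kcal/mol expected, 10.5 kcal/mol found at B3LYP-D3(BJ)/def2-TZVP: off by 0.1 kcal/mol, inside the allowance.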